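What can be trusted before any calculation? Only what is drawn: `FC/[C:7](=[O+:9]/[O-:1])[CH2:5]F>>FC/[C:7]([O:9][OH:1])=[CH:5]\F`. C5 carries one fluorine, H5 and a further hydrogen. C7 is joined to C5, to a second fluoromethyl group and to O9, which bears a formal plus charge and is bonded to O1, with its formal minus charge. What must change? The H5-O1 bond forms and the H5-C5 bond breaks, while C5-C7 rises to a double bond and C7-O9 drops to a single bond.

As drawn, from left to right, this step is a 1,4-shift of a hydrogen from the syn alkyl group of a carbonyl oxide to its end oxygen.

Does the fluorine on C5 help or hinder? The forecaster reasoned that this fluorine withdraws electron density from the C5-H5 bond. That should strengthen the bond and raise the barrier. The forecaster expected the energy to fall on the way to the product, since a polarised reactant would be traded for a neutral hydroperoxide and a new carbon-carbon double bond. It reasoned that fluorine should unsettle the reactant and add to that fall, and that fluorine on an alkene carbon should take a little back.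

Those are only arguments, and numbers need a convention first. Energies are given in electronic energy at ωB97M-V/def2-TZVP//B3LYP-D3(BJ)/def2-SVP in the gas phase, unless something else is named, and a barrier is counted from the reactant at its lowest located minimum. How high is the saddle point? The calculation finds a barrier in electronic energy above the reactant at its lowest located minimum at ωB97M-V/def2-TZVP//B3LYP-D3(BJ)/def2-SVP in the gas phase that comes to 16.8 kcal/mol. The blind forecast of 20.0 kcal/mol for the barrier in electronic energy above the reactant at its lowest located minimum at ωB97M-V/def2-TZVP//B3LYP-D3(BJ)/def2-SVP in the gas phase was 3.2 kcal/mol too high.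

Is a bare electronic energy the whole story? With the zero-point term included, the step has a barrier in electronic energy with zero-point energy above the reactant at its lowest located minimum at ωB97M-V/def2-TZVP//B3LYP-D3(BJ)/def2-SVP in the gas phase that comes to 14.1 kcal/mol. Passing to enthalpy, the step shows a barrier in enthalpy above the reactant at its lowest located minimum at ωB97M-V/def2-TZVP//B3LYP-D3(BJ)/def2-SVP in the gas phase that comes to 13.7 kcal/mol. The free energy of activation is the difference in free energy between the saddle point and the reactant, the quantity that enters a rate constant. For this step, the calculation has a barrier in free energy (harmonic, 1 atm) above the reactant at its lowest located minimum at ωB97M-V/def2-TZVP//B3LYP-D3(BJ)/def2-SVP in the gas phase that comes to 14.5 kcal/mol. Does the treatment of the low modes matter? The saddle point then has a barrier in free energy (low modes after Grimme, 1 atm) above the reactant at its lowest located minimum at ωB97M-V/def2-TZVP//B3LYP-D3(BJ)/def2-SVP in the gas phase that comes to 14.5 kcal/mol. And the standard state? Here the step has a barrier in free energy (harmonic, 1 M) above the reactant at its lowest located minimum at ωB97M-V/def2-TZVP//B3LYP-D3(BJ)/def2-SVP in the gas phase that comes to 14.5 kcal/mol. With both choices made, it has a barrier in free energy (low modes after Grimme, 1 M) above the reactant at its lowest located minimum at ωB97M-V/def2-TZVP//B3LYP-D3(BJ)/def2-SVP in the gas phase that comes to 14.5 kcal/mol.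

Does the answer hang on the method, with the structures left as they are? On the geometries optimised at B3LYP-D3(BJ)/def2-SVP, the saddle point's and those of the minima on both sides, the barrier in electronic energy above the reactant at its lowest located minimum in the gas phase comes to 16.7 kcal/mol at B3LYP-D3(BJ)/def2-SVP, 15.1 kcal/mol at PBE0-D3(BJ)/def2-SVP, 16.0 kcal/mol at PBE0-D3(BJ)/def2-TZVP, 18.9 kcal/mol at ωB97X-D/6-311+G(d,p) and 16.8 kcal/mol at ωB97M-V/def2-TZVP. Each value can be read against the level that produced the geometries. In electronic energy in the gas phase, the change from B3LYP-D3(BJ)/def2-SVP to PBE0-D3(BJ)/def2-SVP//B3LYP-D3(BJ)/def2-SVP lowers the barrier, counted from the reactant at its lowest located minimum, by 1.6 kcal/mol. Next, in electronic energy in the gas phase, the change from B3LYP-D3(BJ)/def2-SVP to PBE0-D3(BJ)/def2-TZVP//B3LYP-D3(BJ)/def2-SVP moves the barrier, counted from the reactant at its lowest located minimum, by 0.7 kcal/mol, which counts as about the same. Then, in electronic energy in the gas phase, the change from B3LYP-D3(BJ)/def2-SVP to ωB97X-D/6-311+G(d,p)//B3LYP-D3(BJ)/def2-SVP raises the barrier, counted from the reactant at its lowest located minimum, by 2.2 kcal/mol.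

What does a surrounding continuum do? Going from the gas phase to a conductor-like polarizable continuum model of acetonitrile at B3LYP-D3(BJ)/def2-SVP, in electronic energy, raises the barrier, counted from the reactant at its lowest located minimum, by 1.8 kcal/mol. Likewise, going from the gas phase to the SMD (solvation model based on density) continuum model of acetonitrile at B3LYP-D3(BJ)/def2-SVP, in electronic energy, raises the barrier, counted from the reactant at its lowest located minimum, by 1.8 kcal/mol. Next, going from the gas phase to a conductor-like polarizable continuum model of toluene at B3LYP-D3(BJ)/def2-SVP, in electronic energy, moves the barrier, counted from the reactant at its lowest located minimum, by 0.9 kcal/mol, which counts as about the same. Then, going from the gas phase to the SMD (solvation model based on density) continuum model of toluene at B3LYP-D3(BJ)/def2-SVP, in electronic energy, moves the barrier, counted from the reactant at its lowest located minimum, by 0.9 kcal/mol, which counts as about the same.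

Where does the step lead? The path has a reaction energy of -18.3 kcal/mol in electronic energy between the minima at the two ends of the path at B3LYP-D3(BJ)/def2-SVP in the gas phase. The step has a reaction energy of -21.1 kcal/mol in electronic energy between the minima at the two ends of the path at ωB97M-V/def2-TZVP//B3LYP-D3(BJ)/def2-SVP in the gas phase. The calculation gives a reaction energy of -21.3 kcal/mol in electronic energy between the separate, relaxed molecules of the two sides at ωB97M-V/def2-TZVP//B3LYP-D3(BJ)/def2-SVP in the gas phase. The blind forecast of -18.0 kcal/mol for the reaction energy in electronic energy between the separate, relaxed molecules of the two sides at ωB97M-V/def2-TZVP//B3LYP-D3(BJ)/def2-SVP in the gas phase was 3.3 kcal/mol too high.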